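`C=CC[N+:8](=[CH2:1])[O-:3].C[C:5](C=O)=[CH2:6]`

Let us take this case slowly, starting from the bonds. C1-C5 forms and O3-C6 forms; these are the two new bonds, and nothing as drawn has to break outright. Look at the partners. One is `C=CC[N+:8](=[CH2:1])[O-:3]`, in which the methylene carbon C1 is doubly bonded to a positively charged N8, and N8 carries the negatively charged O3 as well as an allyl group. The other is `C[C:5](C=O)=[CH2:6]`, whose double bond joins C5, the carbon that bears the methyl group and the aldehyde group, to the methylene end C6. The product is `C=CC[N:8]1[CH2:1][C@:5](C)(C=O)[CH2:6][O:3]1`. What do you read off it? C1 is now attached to C5, O3 to C6, and the atoms N8, C1, C5, C6 and O3 make up a ring of five. In that product C1-N8 drops to a single bond. Likewise C5-C6 drops to a single bond. The formal charges on N8 and O3 are gone, and C5 has become a stereocentre with four different neighbours.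

At the transition state the reacting atoms form a ring of five atoms, and the arrangement studied is the exo one with the aldehyde partner s-trans.

Now the open questions. How does the energy run along the path? Where on it does the transition state lie? How long are the two new bonds at a given point, and do all the bonds change in a single sweep or in separate episodes? You cannot settle these from the drawing, and I will offer no opinion; we walk along the path and look.

Two conventions come in here. For everything with an energy in it, the level is B3LYP-D3(BJ)/def2-SVP in the gas phase and the energies are given in electronic energy, unless something else is named; a barrier is counted from the complex of the two partners. And by bond order is meant the Wiberg bond order in the IAO basis.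

Start near the reactant end and keep your eye on the two gaps, from C1 to C5 and from O3 to C6. In the calculation, at 27% of the stretch of the path in which the bonds change the electronic energy at B3LYP-D3(BJ)/def2-SVP in the gas phase is 8.3 kcal/mol above the complex of the two partners, with C1-C5 at 2.54 Å (bond order 0.12), O3-C6 at 2.21 Å (0.19).

What to look for next? The top of the profile. On its position, the transition state comes at 52% of the stretch of the path in which the bonds change. How is that position to be classed? Judged by how far the bond changes have come, the transition state is central. The climb itself comes out as a barrier of 13.1 kcal/mol in electronic energy above the complex of the two partners at B3LYP-D3(BJ)/def2-SVP in the gas phase. With the energy taken again on the same geometry you get a barrier of 15.7 kcal/mol in electronic energy above the complex of the two partners at ωB97M-V/def2-TZVP//B3LYP-D3(BJ)/def2-SVP in the gas phase.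

You may ask when each new bond reaches its midpoint. For the carbon-carbon bond, C1-C5 is half changed at 61% of the stretch of the path in which the bonds change. For the carbon-oxygen bond, O3-C6 is half changed at 55% of that stretch.

And the shape of the whole change? Along the path the bonds change in one stage.

Now move on past the top, toward the product end, and look once again at the same two distances, their bond orders and the energy beside them. There, at 75% of the stretch of the path in which the bonds change the electronic energy at B3LYP-D3(BJ)/def2-SVP in the gas phase is 5.7 kcal/mol above the complex of the two partners, with C1-C5 at 1.96 Å (bond order 0.64), O3-C6 at 1.70 Å (0.75).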